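`FC(F)[CH2:7][OH:8].CCC[N:2]=[CH2:5]`

Notes for later, on the alcohol and imine pair. On the alcohol side, C7 carries O8, a difluoromethyl group and the hydrogen H7, and O8 carries H8. On the imine side, N2 has a propyl group on it and is double-bonded to C5, a methylene end. The two fluorines sit on the carbon next to C7, and the propyl chain starts at N2.

As drawn: `FC(F)[CH2:7][OH:8].CCC[N:2]=[CH2:5]>>FC(F)[CH:7]=[O:8].CCC[NH:2][CH3:5]`.

The step drawn here, read from left to right, is an uncatalysed transfer of two hydrogens from an alcohol to an imine.

Reading the two sides against each other, H7 moves from C7 to C5 and H8 moves from O8 to N2. So H7-C5 and H8-N2 are the two bonds that form, and H7-C7 and O8-H8 are the two that break. In the drawing C7-O8 rises to a double bond and C5-N2 drops to a single bond. The alcohol loses two hydrogens from neighbouring atoms, C7 and O8, and the imine takes them up on neighbouring atoms, C5 and N2.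

Conventions come next. What follows is electronic energy at B3LYP-D3(BJ)/def2-SVP in the gas phase, with each barrier counted from the complex of the two partners, wherever nothing else is named. Also, bond orders are Wiberg bond orders in the IAO basis.

Take H7 and H8, with the bonds each one has to its two neighbours: at 3% of the stretch of the path in which the bonds change, the electronic energy at B3LYP-D3(BJ)/def2-SVP in the gas phase is 14.9 kcal/mol above the complex of the two partners, with H7-C5 at 1.90 Å (bond order 0.05), H8-N2 at 1.58 Å (0.17), H7-C7 at 1.11 Å (0.88), O8-H8 at 1.00 Å (0.70).

Where does the transition state lie? The transition state lies at 46% of the stretch of the path in which the bonds change. How high does it stand? The calculation gives a barrier of 30.9 kcal/mol above the complex of the two partners, in electronic energy at B3LYP-D3(BJ)/def2-SVP in the gas phase. Beside it stands a barrier of 38.1 kcal/mol above the complex of the two partners, in electronic energy at ωB97M-V/def2-TZVP//B3LYP-D3(BJ)/def2-SVP in the gas phase.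

How far have the bonds moved at the transition state? At the transition state the four forming and breaking bonds stand, on average, at 53% of their change in bond order; under 40% counts as early and over 60% as late, so it is central; the per cent of the stretch measures something else, the place on the way. How does H8-N2 stand against H7-C7 there? H8-N2 is further along than H7-C7 at the transition state. And O8-H8 against H7-C7? At the transition state, O8-H8 is further along than H7-C7.

Do the bonds change together or one after the other? Along the path H7-C7 lags behind O8-H8, and along the path H7-C7 lags behind H8-N2. On the C5 side, along the path H7-C5 lags behind H8-N2. At what point of the stretch are the two bonds of H8 half changed? H8-N2 is half changed at 34% of the stretch of the path in which the bonds change, and O8-H8 is half changed at 34% of that stretch. And the two bonds of H7? H7-C5 is half changed at 55% of that stretch, and H7-C7 is half changed at 53% of that stretch. The path runs in one stage.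

Now look at the bonds from H7 to C5 and from H8 to N2: at 73% of the stretch of the path in which the bonds change, the electronic energy at B3LYP-D3(BJ)/def2-SVP in the gas phase is 20.5 kcal/mol above the complex of the two partners, with H7-C5 at 1.17 Å (bond order 0.76), H8-N2 at 1.02 Å (0.83), H7-C7 at 1.67 Å (0.16), O8-H8 at 1.71 Å (0.07).

The path goes on beyond the point at 73% of that stretch: the energy there is still 11.9 kcal/mol above the minimum at the product end of the path. The step has a reaction energy of 8.6 kcal/mol between the minima at the two ends of the path, in electronic energy at B3LYP-D3(BJ)/def2-SVP in the gas phase.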